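Which bonds between labelled atoms have to be made and broken can be read from the drawn reaction: `FC(F)(F)[C:6]1=[C:9](Br)[CH2:4][C:5](=[O:1])[CH2:8]1>>[O+:1]#[C-:5].FC(F)(F)[C:6]([C:9](Br)=[CH2:4])=[CH2:8]`. The step drawn here, read from left to right, is a cheletropic loss of carbon monoxide from a cyclic ketone to a diene. Two bonds break, C4-C5 and C8-C5, and these are the two ring bonds of the carbonyl carbon C5. No pair of atoms that is unbonded in the reactant is bonded in the products. The reactant is a five-membered ring with five carbon atoms. C5 carries O1, and its two ring neighbours, C4 and C8, are methylene groups. C9 and C6 are joined by the ring's double bond; C9 bears a bromine atom and C6 bears a trifluoromethyl group. C4 is bonded to C9 and C8 to C6, so the two ring bonds at C5 are not equivalent as drawn: C4-C5 lies on the bromine side of the ring and C8-C5 on the trifluoromethyl side. One reactant molecule gives two product molecules. C5 departs with O1 alone, and C5-O1 rises from the double bond of the ketone to a triple bond. C4-C9 rises to a double bond, C6-C8 rises to a double bond, and C9-C6 drops to a single bond. The carbon monoxide is drawn with a formal negative charge on C5 and a formal positive charge on O1. The other product is an open chain of four carbons in the sequence C4, C9, C6, C8, with its two new double bonds at the two ends of the chain: C4 and C8 are now methylene ends with two hydrogens each, and the inner carbons C9 and C6 bear the bromine atom and the trifluoromethyl group. Counted from the reactant at its lowest located minimum; in this class one molecule passes through the saddle point; all at B3LYP-D3(BJ)/def2-SVP, geometries and harmonic frequencies too, as an ideal gas at 298.15 K and 1 atm. Added here are the changes in zero-point energy and thermal enthalpy and the entropy term, which is minus the temperature times the change in entropy. This reaction's barrier: 55.1 kcal/mol in electronic energy, 52.8 kcal/mol in free energy; the correction is -2.3 kcal/mol. The entropy term alone comes to -0.1 kcal/mol: a single molecule keeps its translation and nearly all its rotation on the way to the saddle point. 383 reactions counted for the class: a median correction of -3.0 kcal/mol, four in five between -3.6 kcal/mol and -2.4 kcal/mol; here it lies over that range. A margin of 0.6 kcal/mol around the electronic barrier less 3.0 kcal/mol took in at least four in five of these reactions: keep it for a further reaction. 55.1 kcal/mol less 3.0 kcal/mol leaves 52.1 kcal/mol; computed: 52.8 kcal/mol; the gap, 0.7 kcal/mol, lies outside the margin.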